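How high is the barrier of the step `[H]/N=[C:5](\[N:9]=[C:3](C)C)[O:1]C>>C[O:1][C:3](C)(C)[N:9]=[C:5]=N`, and what margin should a further step of its kind carry?

The ring of atoms in which the bonds change holds four atoms at the saddle point: O1, C5, N9 and C3. In this step a carbon-oxygen bond forms, a carbon-oxygen bond breaks, a carbon-nitrogen single bond becomes a double bond and a carbon-nitrogen double bond becomes a single bond; the steps of its class, steps that start from one molecule, taken from a public data set and computed anew, all share this pattern of bonds between the same elements. Membership goes by the changing bonds and by which of them share an atom, not by what else the molecule bears; the largest member has 9 non-hydrogen atoms.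

Read the reactant `[H]/N=[C:5](\[N:9]=[C:3](C)C)[O:1]C` outward from its central carbon, C5. This carbon has three neighbours: the oxygen O1, the nitrogen N9 by a single bond, and a second nitrogen by a double bond. That second nitrogen carries one hydrogen. O1 links C5 to a methyl group, which makes a methoxy group on C5. N9 is joined to C3 by a double bond, and C3 bears two methyl groups. The molecule carries no formal charge, and in it O1 and C3 share no bond.

In the step, the bond C3-O1 forms and the bond C5-O1 breaks. C3-N9 drops to a single bond, and C5-N9 rises to a double bond. In the product `C[O:1][C:3](C)(C)[N:9]=[C:5]=N`, the methoxy group stands on C3, which now bears four single bonds: to O1, to N9 and to its two methyl groups. C5 now bears two double bonds, one to N9 and one to the nitrogen with the hydrogen.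

The two barriers told here count from the minimum at the reactant end of the path; in this class one molecule passes through the saddle point; all at B3LYP-D3(BJ)/def2-SVP, geometries and harmonic frequencies too, as an ideal gas at 298.15 K and 1 atm. Three terms lead from the electronic barrier to the free energy of activation: zero-point energy, thermal enthalpy, and minus the temperature times the entropy, each as a change. This step has an electronic barrier of 49.8 kcal/mol; in free energy it stands at 49.2 kcal/mol: a correction of -0.6 kcal/mol. In the 66 steps counted for this class the median correction is -1.5 kcal/mol, four in five from -2.9 kcal/mol to -0.5 kcal/mol; this step's correction lies inside that range. With only the electronic barrier of a further step in hand: take off 1.5 kcal/mol, keep 1.4 kcal/mol as margin; at least four of five counted steps lay inside. Here: 48.3 kcal/mol with the median correction, 49.2 kcal/mol by the calculation: 0.9 kcal/mol apart, inside the margin.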